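What barrier does this step have, and what should I allow for on a next step of its class?

Start with what sits on the named atoms in `C[C@@H]1[C@]2(C)[CH2:9][C@@H:7]2[O:4]1>>C[C@@H]1C(C)([CH3:9])[C-:7]=[O+:4]1`: C7 carries H7 and is bonded to O4, to C9 and to a quaternary ring carbon that bears a methyl group. A class means here the same pattern of bonds that form, break or change their order, between the same elements; its members are steps of two public data sets, computed anew.

The reactant has two fused rings. A four-membered ring runs through O4, C7, the quaternary carbon and a ring carbon that carries one hydrogen and a methyl group. A three-membered ring runs through C7, C9 and the same quaternary carbon. The two rings share the bond from C7 to the quaternary carbon. C9 is a methylene carbon, with two hydrogens and two ring bonds. O4 is an ether oxygen, bonded to C7 and to the ring carbon with the second methyl group. Each methyl group stands one atom away from the named atoms: the one on the quaternary carbon is next to C7 and C9, and the other is next to O4.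

Now the changes. H7 passes from C7 to C9, so C9-H7 forms and C7-H7 breaks. C7-C9 breaks as well, and the three-membered ring opens. O4-C7 rises to a double bond.

The product keeps the four-membered ring. C9 is now a methyl group, which gives the quaternary carbon two methyl groups. C7 bears no hydrogen, has O4 and the quaternary carbon as its only neighbours, and is drawn with a formal negative charge. O4 is drawn with a formal positive charge.

Electronic energies in the gas phase, barriers from the minimum at the reactant end of the path; both levels on geometries from B3LYP-D3(BJ)/def2-SVP. From B3LYP/def2-SVP to B3LYP-D3(BJ)/def2-SVP this step's barrier goes from 55.4 kcal/mol to 55.2 kcal/mol: by -0.2 kcal/mol. Its class, 223 steps computed alike, has a median of -0.3 kcal/mol for that change, with eight of ten from -0.6 kcal/mol to +0.2 kcal/mol: this step lies inside that span. A small median move, -0.3 kcal/mol: what counts on a next step of this class computed alike is the allowance, 0.5 kcal/mol around the barrier at B3LYP/def2-SVP with the median added: it held in eight of ten or more of these steps. For this step too the sum came within the allowance: 55.1 kcal/mol, 0.1 kcal/mol from its barrier at B3LYP-D3(BJ)/def2-SVP; taken as it is, the barrier at B3LYP/def2-SVP misses that at B3LYP-D3(BJ)/def2-SVP by 0.2 kcal/mol; this step is one of the 223 steps counted.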